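The question asks what barrier and what reaction energy the available levels of theory give for the step `Fc1cccc([C:5]([CH:7]=[CH2:3])=[N+:6]=[N-:8])c1>>Fc1cccc([C:5]2=[CH:7][CH2:3][N:8]=[N:6]2)c1`.

The bond to be made is C3-N8, between the methylene end of the vinyl group and the outer nitrogen of the diazo group. No bond is drawn as breaking. C7-C5 rises to a double bond, and C3-C7 and C5-N6 each drop to a single bond. Closing C3-N8 turns the open chain into a five-membered ring of C5, C7, C3, N8 and N6, and the fluorophenyl ring stays on C5. The step drawn here, read from left to right, is a 1,5-electrocyclisation of a vinyldiazo compound to a 3H-pyrazole.

The saddle point and the minima on both sides were optimised at B3LYP-D3(BJ)/def2-SVP, and every other level here is a single point on those geometries. Two questions are open. What barrier and what reaction energy does each level give, and how far does each barrier lie from the one at the geometry's own level?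

What follows is electronic energy at B3LYP-D3(BJ)/def2-SVP in the gas phase wherever nothing else is named, with each barrier counted from the reactant at its lowest located minimum. For the climb from the open chain to the saddle point, the calculation finds a barrier in electronic energy above the reactant at its lowest located minimum at B3LYP-D3(BJ)/def2-SVP in the gas phase that comes to 23.9 kcal/mol. Between the two ends of the step lies a -8.4 kcal/mol reaction energy in electronic energy between the separate, relaxed molecules of the two sides at B3LYP-D3(BJ)/def2-SVP in the gas phase.

What happens when the basis set alone is changed? The next single point yields a barrier in electronic energy above the reactant at its lowest located minimum at B3LYP-D3(BJ)/6-31G(d)//B3LYP-D3(BJ)/def2-SVP in the gas phase that comes to 21.8 kcal/mol. For the two ends of the step it has a -12.2 kcal/mol reaction energy in electronic energy between the separate, relaxed molecules of the two sides at B3LYP-D3(BJ)/6-31G(d)//B3LYP-D3(BJ)/def2-SVP in the gas phase. Going from B3LYP-D3(BJ)/def2-SVP to B3LYP-D3(BJ)/6-31G(d)//B3LYP-D3(BJ)/def2-SVP, in electronic energy in the gas phase, lowers the barrier, counted from the reactant at its lowest located minimum, by 2.0 kcal/mol.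

With that basis set kept and the method replaced, the saddle point stands at a barrier in electronic energy above the reactant at its lowest located minimum at M06-2X/6-31G(d)//B3LYP-D3(BJ)/def2-SVP in the gas phase that comes to 25.7 kcal/mol. The ring closure as a whole comes out with a -15.4 kcal/mol reaction energy in electronic energy between the separate, relaxed molecules of the two sides at M06-2X/6-31G(d)//B3LYP-D3(BJ)/def2-SVP in the gas phase. Going from B3LYP-D3(BJ)/def2-SVP to M06-2X/6-31G(d)//B3LYP-D3(BJ)/def2-SVP, in electronic energy in the gas phase, raises the barrier, counted from the reactant at its lowest located minimum, by 1.9 kcal/mol.

Two levels remain, and they share one method on two basis sets. On the first of these single points the climb has a barrier in electronic energy above the reactant at its lowest located minimum at ωB97X-D/def2-SVP//B3LYP-D3(BJ)/def2-SVP in the gas phase that comes to 26.1 kcal/mol. The ring closure carries a -13.6 kcal/mol reaction energy in electronic energy between the separate, relaxed molecules of the two sides at ωB97X-D/def2-SVP//B3LYP-D3(BJ)/def2-SVP in the gas phase. Going from B3LYP-D3(BJ)/def2-SVP to ωB97X-D/def2-SVP//B3LYP-D3(BJ)/def2-SVP, in electronic energy in the gas phase, raises the barrier, counted from the reactant at its lowest located minimum, by 2.2 kcal/mol.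

The answer of the last single point for the climb is a barrier in electronic energy above the reactant at its lowest located minimum at ωB97X-D/6-311+G(d,p)//B3LYP-D3(BJ)/def2-SVP in the gas phase that comes to 25.4 kcal/mol. For the ring closure it has a -14.3 kcal/mol reaction energy in electronic energy between the separate, relaxed molecules of the two sides at ωB97X-D/6-311+G(d,p)//B3LYP-D3(BJ)/def2-SVP in the gas phase. Going from B3LYP-D3(BJ)/def2-SVP to ωB97X-D/6-311+G(d,p)//B3LYP-D3(BJ)/def2-SVP, in electronic energy in the gas phase, raises the barrier, counted from the reactant at its lowest located minimum, by 1.6 kcal/mol.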